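What does this bicyclic ether give off when it comes apart, and which bonds change on the way?

Take the drawing as your starting point, `COC(=O)[C:1]1=[C:7](N(C)C(C)=O)[C@@H:8]2O[C@H:5]1[CH:4]=[CH:3]2>>COC(=O)[c:1]1[c:7](N(C)C(C)=O)[cH:8]o[cH:5]1.[CH:3]#[CH:4]`, and read the groups at the reacting atoms. C1 carries the methyl ester group through its carbonyl carbon, and C7 carries a nitrogen that bears one methyl group and one acetyl group. C1 and C7 are joined by a double bond, so the two substituents stand on neighbouring alkene carbons. C5 and C8 are the two bridgeheads: each bears one hydrogen and the ring oxygen, C5 is bonded to C1 and C4, and C8 is bonded to C7 and C3. C3 and C4 each bear one hydrogen and are joined by another double bond, with no substituent on either.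

As drawn, from left to right, this step is a retro-Diels-Alder loss of an alkyne from a 7-oxanorbornadiene to a furan.

The skeleton contains a six-membered carbon ring, made of C1, C7, C8, C3, C4 and C5, and two five-membered rings that share the oxygen bridge. Two bonds break in this step: C8-C3 and C5-C4. These are the two single bonds that tie the unit of C3 and C4 to the bridgeheads. C4-C3 becomes a triple bond, and with one hydrogen on each carbon that unit departs as acetylene. The five-membered ring made of C1, C7, C8, C5 and the oxygen stays and becomes the furan: C8-C7 rises to a double bond, C1-C5 rises to a double bond, and C7-C1 drops to a single bond. The ester group stays on C1 and the nitrogen group on C7, and C5 and C8 are now the ring carbons next to the oxygen, each with its hydrogen.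

Electronic energies in the gas phase, barriers from the reactant at its lowest located minimum; both levels on geometries from B3LYP-D3(BJ)/def2-SVP. 42.6 kcal/mol at M06-2X/def2-TZVP, 46.2 kcal/mol at ωB97M-V/def2-TZVP: this step's barrier moves by +3.6 kcal/mol between the two. In its class, 153 steps computed alike, the same change comes to +3.8 kcal/mol in the median and to between +3.4 kcal/mol and +4.3 kcal/mol in eight of ten: this step lies inside that span. For a next step of this class computed alike: add the class's median to the barrier at M06-2X/def2-TZVP and allow for 0.5 kcal/mol: so near the sum came to the barrier at ωB97M-V/def2-TZVP in eight of ten or more of these steps. On this step itself 42.6 kcal/mol with the median added gives 46.4 kcal/mol, 0.2 kcal/mol from the 46.2 kcal/mol at ωB97M-V/def2-TZVP: within that allowance.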